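How far along its path does the saddle point lie in this step, `C[SiH:4](C)[C@H:1]1[CH:7]=[CH:5][CH:6]=[C:3]1c1ccc(F)cc1>>C[SiH:4](C)[C@@:3]1(c2ccc(F)cc2)[CH:1]=[CH:7][CH:5]=[CH:6]1`, and where does that stand among steps of its kind?

Let us begin with the bonds: Si4-C3 forms and Si4-C1 breaks, one bond made and one broken. As drawn, from left to right, this step is a [1,5]-sigmatropic shift of a silyl group around a cyclopentadiene ring.

Now take the molecules in turn. The reactant, `C[SiH:4](C)[C@H:1]1[CH:7]=[CH:5][CH:6]=[C:3]1c1ccc(F)cc1`, is a five-membered carbon ring with two double bonds, C5-C7 and C3-C6 as drawn. Going round it, the atoms are C1, C7, C5, C6 and C3, and C3 is bonded back to C1. C1 is the one saturated ring carbon, and it carries a hydrogen and the silicon group. That group is a dimethylsilyl group: Si4 bears two methyl groups and one hydrogen of its own, and its fourth bond goes to C1. C3 stands directly next to C1 and bears no hydrogen. Its substituent is an aryl group, a phenyl ring with fluorine at the para position. C7, on the other side of C1, bears a hydrogen, as do C5 and C6. The carbon that gives up the silicon and the carbon that receives it are directly bonded to each other.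

The product, `C[SiH:4](C)[C:3]1(c2ccc(F)cc2)[CH:1]=[CH:7][CH:5]=[CH:6]1`, is again a five-membered carbon ring with two double bonds. Its saturated carbon is now C3, which carries both the dimethylsilyl group and the fluorophenyl group and no hydrogen. C1 keeps its hydrogen and is now a carbon of a double bond. The double bonds of the ring change places as well. C1-C7 rises to a double bond and C6-C5 rises to a double bond, while C3-C6 drops to a single bond and C5-C7 drops to a single bond.

Read from C3, the ring of the product is the same in both directions: through C1 to C7, and through C6 to C5. The reactant is drawn with a defined configuration at C1, the carbon bearing the silicon, and the plain product structure carries no such mark at C3. C5, C6 and C7 bear their hydrogens on both sides of the arrow.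

How far a bond has come means the share that it has made of its change in Wiberg bond order between the path's two ends; energies are electronic, at B3LYP-D3(BJ)/def2-SVP, in the gas phase, counted from the minimum at the reactant end of the path. The barrier comes to 16.4 kcal/mol, the reaction energy to +6.4 kcal/mol. The saddle point has Si4-C3 at 2.22 Å (bond order 0.36) and Si4-C1 at 2.21 Å (bond order 0.38). On the mean the two forming and breaking bonds have come 52% of their way at the saddle point; the 152 steps of its class computed alike show a median of 51%, eight of ten between 49% and 54%: this step lies inside that span. Of these steps the half with a reaction energy of +1.4 kcal/mol or under has its saddle points at a median of 50%, the other half at 52%: in this class the bonds have come less far at the saddle points of the steps with the lower reaction energies; this step is of the half with the higher reaction energies. Its class beside two others computed alike, in the order of their median reaction energies; each gives that median and the median of how far the bonds have come at the saddle points: 1,461 steps of the kind a 1,3-dipolar cycloaddition of a nitrile oxide to an alkene: -34.6 kcal/mol, 26%; 614 steps of the kind a hetero-Diels-Alder reaction of a diene with a heterodienophile: -15.4 kcal/mol, 43%; this step's own class, 152 steps: +1.4 kcal/mol, 51%. In this step's class the bonds have come within 3 points of the class's median in eight of ten or more of the steps: so much to allow for on a next step of the class; less far the lower that next step's reaction energy. At the more reliable ωB97M-V/def2-TZVP the median reaction energy for the 1,3-dipolar cycloaddition of a nitrile oxide to an alkene would be about -45 kcal/mol in place of -34.6 kcal/mol.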